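Start with what is drawn. In the reactant `[H]/N=[C:4](/[C:2](N)=[O:7])[C:6](C)=O` the carbon C4 sits in the middle: it carries the imine nitrogen by a double bond, and it holds two carbonyl groups. One is the acetyl group, whose carbonyl carbon is C6 and which ends in a methyl group. The other is the primary amide, with carbonyl carbon C2, its oxygen O7 and an amino group. In the product `C[C:6](=O)[O:7][C:2](N)=[C:4]=N` the acetyl group has left C4 and now hangs on O7, so the amide oxygen has become the bridging oxygen of an acetate ester.

Reading the two drawings against each other gives the bookkeeping. C6-O7 forms. C4-C6 breaks. C2-O7 drops to a single bond, and C2-C4 rises to a double bond, which leaves C4 doubly bonded on both sides, to C2 and to nitrogen. The whole event is an acetyl shift from carbon to oxygen within one molecule. At the saddle point the reacting atoms C4, C2, O7 and C6 form a ring of four atoms.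

A synthetic chemist looking at this asks two plain things. How high is the climb for moving an acetyl group through such a ring? And how much does the answer depend on the level chosen for the energy? For the bookkeeping of what comes next, energies are given in electronic energy at B3LYP-D3(BJ)/def2-SVP in the gas phase, unless something else is named, and a barrier is counted from the minimum at the reactant end of the path.

On its own geometries, the shift has a barrier of 64.4 kcal/mol in electronic energy above the minimum at the reactant end of the path at B3LYP-D3(BJ)/def2-SVP in the gas phase. The product side of the path lies at a reaction energy of 40.1 kcal/mol in electronic energy between the minima at the two ends of the path at B3LYP-D3(BJ)/def2-SVP in the gas phase.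

Now the other levels, each as a single point on those same optimised structures. Beginning with the closest relative by name, the calculation finds a barrier of 63.8 kcal/mol in electronic energy above the minimum at the reactant end of the path at B3LYP/def2-SVP//B3LYP-D3(BJ)/def2-SVP in the gas phase. Set against the starting value, in electronic energy in the gas phase, the change from B3LYP-D3(BJ)/def2-SVP to B3LYP/def2-SVP//B3LYP-D3(BJ)/def2-SVP moves the barrier, counted from the minimum at the reactant end of the path, by 0.6 kcal/mol, which counts as about the same. The acetate product then comes with a reaction energy of 39.3 kcal/mol in electronic energy between the minima at the two ends of the path at B3LYP/def2-SVP//B3LYP-D3(BJ)/def2-SVP in the gas phase.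

Next in line, the acetyl shift shows a barrier of 63.3 kcal/mol in electronic energy above the minimum at the reactant end of the path at M06-2X/def2-TZVP//B3LYP-D3(BJ)/def2-SVP in the gas phase. As for the move, in electronic energy in the gas phase, the change from B3LYP-D3(BJ)/def2-SVP to M06-2X/def2-TZVP//B3LYP-D3(BJ)/def2-SVP lowers the barrier, counted from the minimum at the reactant end of the path, by 1.2 kcal/mol. Here the two ends are separated by a reaction energy of 36.2 kcal/mol in electronic energy between the minima at the two ends of the path at M06-2X/def2-TZVP//B3LYP-D3(BJ)/def2-SVP in the gas phase.

The remaining level assigns the step a barrier of 62.5 kcal/mol in electronic energy above the minimum at the reactant end of the path at ωB97M-V/def2-TZVP//B3LYP-D3(BJ)/def2-SVP in the gas phase. Its companion number is a reaction energy of 38.9 kcal/mol in electronic energy between the minima at the two ends of the path at ωB97M-V/def2-TZVP//B3LYP-D3(BJ)/def2-SVP in the gas phase. Against the geometry's own level, in electronic energy in the gas phase, the change from B3LYP-D3(BJ)/def2-SVP to ωB97M-V/def2-TZVP//B3LYP-D3(BJ)/def2-SVP lowers the barrier, counted from the minimum at the reactant end of the path, by 1.9 kcal/mol.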